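Which bonds have to be made and broken in `O=c1o[cH:8][cH:5][cH:7][c:3]1C(F)(F)F.Br[C:2]#[CH:6]>>O=C1O[C@@H:8]2[CH:5]=[CH:7][C@@:3]1(C(F)(F)F)[C:2](Br)=[CH:6]2`?

C3-C2 and C8-C6 are the two bonds to make. As drawn, from left to right, this step is a Diels-Alder reaction of a 2-pyrone with an alkyne. Take the two molecules on the left of the arrow in turn. `O=c1o[cH:8][cH:5][cH:7][c:3]1C(F)(F)F` is a six-membered ring of five carbons and one oxygen, with a carbonyl group on the ring, and its reacting carbons are C3 and C8. C3 carries the trifluoromethyl group; C8 carries a hydrogen, and the ring oxygen sits on it. `[CH:6]#[C:2]Br` is bromoacetylene, with the bromine on C2 and a hydrogen on C6. The new bond C3-C2 therefore joins the carbon bearing the trifluoromethyl group to the carbon bearing the bromine, and the new bond C8-C6 joins two carbons that each bear a hydrogen. On the right of the arrow stands one molecule, `O=C1O[C@@H:8]2[CH:5]=[CH:7][C@@:3]1(C(F)(F)F)[C:2](Br)=[CH:6]2`, a bridged bicyclic lactone. Its bridgeheads, C3 and C8, are tetrahedral and drawn with defined stereochemistry, and three bridges of two atoms each link them: C7 and C5, C2 and C6, and the ring oxygen with the carbonyl carbon. No connection between two atoms is lost outright in the drawing; the bonds that give way change their order. The triple bond C2-C6 drops to a double bond. C3-C7 drops to a single bond, as does C5-C8, and C7-C5 rises to a double bond.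

The class is one in which two molecules become one; a single level serves throughout, B3LYP-D3(BJ)/def2-SVP in the gas phase, for geometries and harmonic frequencies too; both reaction energies are differences between the separate, relaxed molecules of the two sides, product side less reactant side. For this step the calculation gives a reaction energy of -39.9 kcal/mol in electronic energy and of -36.4 kcal/mol with zero-point energy: its correction is +3.5 kcal/mol. Zero-point energy is what vibrations hold even at absolute zero; two molecules end as one, so free motion has turned into further vibrations, and the product side holds more zero-point energy. For the 22,029 computed steps of whatever class in which two molecules become one, the largest with 28 non-hydrogen atoms, the median of the corrections is +4.5 kcal/mol and four in five fall between +3.4 kcal/mol and +5.6 kcal/mol; where no class is known, add 4.5 kcal/mol to the electronic reaction energy and keep a margin of 1.1 kcal/mol. That count is mostly of cycloadditions, though, and a whole class of any kind can lie outside its margin. Within the class, over 389 counted steps, the correction has its median at +4.1 kcal/mol; +3.7 kcal/mol to +4.6 kcal/mol holds four of five; this step lies under that range. The class's rule gives a further step's reaction energy with zero-point energy as its electronic reaction energy plus 4.1 kcal/mol, give or take 0.5 kcal/mol, that range's farthest reach from its median; such a margin covers the correction alone and says nothing of how accurate either reaction energy is. The coarser rule, worked on this step, gives -35.4 kcal/mol where the calculation has -36.4 kcal/mol: 1.0 kcal/mol apart, inside the coarser rule's margin of 1.1 kcal/mol. By the class's rule the estimate is -39.9 kcal/mol plus 4.1 kcal/mol, or -35.8 kcal/mol: a gap of 0.6 kcal/mol to the computed -36.4 kcal/mol, outside that rule's margin of 0.5 kcal/mol; the nearer estimate is the class's.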